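How high is the barrier for this step? I turn to the drawing.

`[Rh+2:3]<-1<-2<-3<-4(<-[c]5(C)[c-]4(C)[c]1([c]3(C)[c]25C)C)([O:2]C(=[O:6])C)<-[n:1]1c(nc(C(=O)O)c(c1O)O)-c1cccc([cH:4]1)C>>[Rh+2:3]<-1<-2<-3<-45(<-[c-]6(C)[c]4(C)[c]3([c]1(C)[c]62C)C)(<-[O:2]=C([OH:6])C)<-[n:1]1c(O)c(O)c(nc1-c1cccc(C)[c:4]51)C(O)=O`

The step is a carbon-hydrogen cleavage at rhodium in which a bound carboxylate takes the hydrogen. I want to see what sits on the metal first. The ligands on Rh3 at the start include pentamethylcyclopentadienyl and acetate. Behind coordinates and energies stands OrbMol v2, a neural network potential. I see the five-carbon ring held side-on through all its carbons, each one carrying a methyl group. The acetate holds Rh3 through O2, and O6 is its carbonyl oxygen. N1 also holds Rh3. N1 belongs to an aromatic ring that carries a carboxylic acid and hydroxyl groups. On the carbon next to N1 I find a benzene ring. C4 is one of its ring carbons, and H4 sits on it. C4 stands between the carbon joined to the nitrogen ring and the carbon bearing a methyl group.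

Which atoms move? By the drawing, Rh3-C4 and H4-O6 form, and C4-H4 breaks. In the end drawing a new ring runs through Rh3, N1 and C4. The acetate has become acetic acid, and it stays on Rh3 through O2. I also note the total charge. The complex is a cation with one charge, treated without a counterion.

The drawing leaves questions. Where is C4 before the step begins? At the start C4 touches Rh3, a contact that is not drawn. How does the metal meet C4 along the path? Rh3-C4 stands at 2.22 Å in the transition state, against 2.55 Å in the reactant form and 2.06 Å in the product form. How far has H4 travelled at the saddle point? C4-H4 runs from 1.09 Å in the reactant form to 1.33 Å in the transition state. H4-O6 moves from 1.32 Å in the transition structure to 0.99 Å in the product form. What line does it follow between C4 and O6? The angle C4-H4-O6 is 167° at the transition state. What happens to the other ligands on Rh3? Rh3-O2 goes from 2.05 Å in the reactant form to 2.10 Å at the transition state and to 2.17 Å in the product form. Rh3-N1 runs from 2.14 Å in the reactant form to 2.12 Å in the transition state and to 2.11 Å in the product form. How do the angles at the metal look? At the saddle point the angle O2-Rh3-C4 comes to 99°. The angle N1-Rh3-C4 passes from 76° at the transition state to 78° in the product form.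

Now I turn to the energies. The barrier is counted from the form with one free carboxylate arm, not from the chelate. OrbMol v2 approximates ωB97M-V/def2-TZVPD; a small network trained at this level on similar steps corrected the electronic energies. Zero-point energy is left out of the electronic energies, and a hydrogen moves in this step. The zero is the starting minimum, with gas-phase electronic energy. I read off an activation barrier of 8.2 kcal/mol. The path was followed from a single initial conformer. The second minimum sits 5.9 kcal/mol below the first. That leaves 14.1 kcal/mol for the reverse step.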